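Look at what sits on the reacting atoms of the two molecules in front of you: `[CH3:3][OH:9].N#Cc1cccc([N:1]=[CH2:4])c1>>[CH2:3]=[O:9].N#Cc1cccc([NH:1][CH3:4])c1`. The step drawn here, read from left to right, is an uncatalysed transfer of two hydrogens from an alcohol to an imine.

Take the alcohol. What is it? It is methanol, `[CH3:3][OH:9]`: carbon C3 carries three hydrogens, H3 among them, and a single bond to O9, and O9 carries H9 as its one hydrogen. Now the imine, `[CH2:4]=[N:1]c1cccc(C#N)c1`. What stands at its double bond? C4 is a methylene end, with two hydrogens and N1 as its only other neighbour. N1 bears no hydrogen at all: besides C4 it is joined by a single bond to a six-membered benzene ring. That ring also carries a cyano group, and one ring carbon lies between the carbon bearing N1 and the carbon bearing the cyano group. The cyano group is drawn the same on both sides of the arrow.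

Which bonds have to change? Begin on the alcohol. H3-C3 breaks, and O9-H9 breaks. Turn to the imine. H3-C4 forms, and H9-N1 forms. Notice the pairing: the hydrogen taken from carbon ends up on carbon, and the hydrogen taken from oxygen ends up on nitrogen. Between the heavy atoms of the two molecules, no new bond is drawn. C3-O9 rises to a double bond, and C4-N1 drops to a single bond.

What stands on the right of the arrow? You have formaldehyde, `[CH2:3]=[O:9]`, with two hydrogens on C3, and the secondary amine `[CH3:4][NH:1]c1cccc(C#N)c1`, where N1 now bears the former H9 and C4 is a methyl group holding the former H3.

Gas phase, electronic energies, barriers from the separated molecules; the geometries come from B3LYP-D3(BJ)/def2-SVP. From B3LYP-D3(BJ)/def2-SVP to B3LYP-D3(BJ)/def2-TZVP this step's barrier goes from 17.0 kcal/mol to 23.3 kcal/mol: by +6.3 kcal/mol. The class's own record, 92 steps computed alike: a median move of +5.8 kcal/mol, eight of ten from +5.0 kcal/mol to +6.7 kcal/mol: this step lies inside that span. A next step of this class computed alike: its barrier at B3LYP-D3(BJ)/def2-SVP plus the class's median, give or take 0.9 kcal/mol, is what to expect at B3LYP-D3(BJ)/def2-TZVP: it held in eight of ten or more of these steps. For this step too the sum came within the allowance: 22.8 kcal/mol, 0.5 kcal/mol from its barrier at B3LYP-D3(BJ)/def2-TZVP; taken as it is, the barrier at B3LYP-D3(BJ)/def2-SVP misses that at B3LYP-D3(BJ)/def2-TZVP by 6.3 kcal/mol; this step is itself among the 92 steps counted.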